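You asked how this one moves: `C([C@H:2]([N:6]([CH2:8]c1ccncc1)[C:7]([c:4]1cncc[cH:3]1)=[O:1])C(=O)[NH:5]CC=C)(C)C`. A neural network potential named OrbMol v2 supplied both energies and geometries. Start at the allyl end, where a terminal alkene leads through a methylene to an amide nitrogen carrying H5. The carbonyl of that amide sits on C2, which bears an isopropyl group and N6. N6 is the hub of the molecule. It holds C2, the methylene C8 with its pyridine ring, and the carbonyl carbon C7, which carries O1 and, through C4, a second pyridine ring. The motion is a rotation around the bond from carbon to nitrogen in a tertiary amide. Start and end are drawn alike, and the drawing leaves several things open. Which group lies beside O1 at each end? What happens to C7-N6 and to N6 on the way up? Does H5 stay by O1? Does the ring on C4 stay put? Take the groups on N6 first. The side of O1 is held by C2 in the starting form and by C8 in the final form. The dihedral angle O1-C7-N6-C2 runs from about 10° in the starting form to 79° at the top of the barrier and to about -165° in the final form. At the top of the barrier the torsion O1-C7-N6-C8 comes to -69°; it is about -150° in the starting form and about 5° in the final form. At the top of the barrier both groups on N6 lean toward O1, one on each face of the carbonyl plane. Now turn to the bonds and the hub. C7-N6 moves from 1.37 Å through 1.43 Å at the top of the barrier to 1.36 Å. The angle sum at N6 moves from 357° through about 350° at the top of the barrier to 359°. C7-O1 measures 1.21 Å at the top of the barrier, against 1.22 Å in the starting form and 1.22 Å in the final form. OrbMol v2 approximates ωB97M-V in def2-TZVPD. Now walk outward from the carbonyl, to both of its far neighbours. At the top of the barrier H5···O1 measures 2.0 Å; it is 2.1 Å in the starting form and 4.5 Å in the final form. A turn about C7-C4 comes with the motion. The tilt about C7-C4, counted from flat, moves from about 45° through about 15° at the top of the barrier to about 65°. C7-C4 moves from 1.50 Å through 1.49 Å at the top of the barrier to 1.50 Å. Last come the energies. Gas-phase electronic energy is meant, measured from the first minimum. The turn costs a climb of 16.8 kcal/mol to the saddle point. A single starting conformer underlies the barrier. End minus start is 0.4 kcal/mol, too little to call one the lower. Just one of the two ways over the top was followed.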